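How high is the barrier of this step, and how far does that number differ from one level of theory to the next?

The azide `C=C[N:6]=[N+:2]=[N-:9]` carries a vinyl group on N6, N2 stands in the middle of the nitrogen chain with the formal positive charge, and N9 is the end nitrogen with the formal negative charge and no substituent. The alkyne `FC(F)[C:4]#[CH:1]` carries a difluoromethyl group on C4 and a hydrogen on C1. The right-hand side of the drawing is `C=C[n:6]1[n:2][n:9][c:4](C(F)F)[cH:1]1`, a five-membered ring of three nitrogens and two carbons. Two bonds form, N6-C1 and N9-C4. The vinyl group stays on N6, and the difluoromethyl group stays on C4. C1-C4 is a triple bond in the alkyne and a ring bond in the product. As drawn, from left to right, this step is a 1,3-dipolar cycloaddition of an azide to an alkyne.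

What is the height of the saddle point between these two sides? What value does each other level give for it, and how far does each value lie from the first one? What reaction energy belongs to each level?

The saddle point and the minima on both sides were optimised at B3LYP-D3(BJ)/def2-SVP, and every other level here is a single point on those geometries. What follows is electronic energy at B3LYP-D3(BJ)/def2-SVP in the gas phase, with each barrier counted from the separated molecules, wherever nothing else is named. For this step the calculation finds a 12.6 kcal/mol barrier at B3LYP-D3(BJ)/def2-SVP in the gas phase, in electronic energy, above the separated molecules.

Take the same functional with a second basis set first: on the same geometries it gives a 16.3 kcal/mol barrier at B3LYP-D3(BJ)/def2-TZVP//B3LYP-D3(BJ)/def2-SVP in the gas phase, in electronic energy, above the separated molecules. A second functional on the first basis set comes to a 12.3 kcal/mol barrier at PBE0-D3(BJ)/def2-SVP//B3LYP-D3(BJ)/def2-SVP in the gas phase, in electronic energy, above the separated molecules. A third functional on that basis set yields a 16.6 kcal/mol barrier at ωB97X-D/def2-SVP//B3LYP-D3(BJ)/def2-SVP in the gas phase, in electronic energy, above the separated molecules. The fourth functional, on the second basis set, gives an 18.5 kcal/mol barrier at ωB97M-V/def2-TZVP//B3LYP-D3(BJ)/def2-SVP in the gas phase, in electronic energy, above the separated molecules.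

Now the product side of the path, taken at the same five levels. The level of the geometry gives a -76.4 kcal/mol reaction energy at B3LYP-D3(BJ)/def2-SVP in the gas phase, in electronic energy, between the separate, relaxed molecules of the two sides, and the same functional on the second basis set gives a -69.1 kcal/mol reaction energy at B3LYP-D3(BJ)/def2-TZVP//B3LYP-D3(BJ)/def2-SVP in the gas phase, in electronic energy, between the separate, relaxed molecules of the two sides. The second and third functionals on the first basis set give a -85.6 kcal/mol reaction energy at PBE0-D3(BJ)/def2-SVP//B3LYP-D3(BJ)/def2-SVP in the gas phase, in electronic energy, between the separate, relaxed molecules of the two sides and a -82.9 kcal/mol reaction energy at ωB97X-D/def2-SVP//B3LYP-D3(BJ)/def2-SVP in the gas phase, in electronic energy, between the separate, relaxed molecules of the two sides. The fourth functional comes to a -76.7 kcal/mol reaction energy at ωB97M-V/def2-TZVP//B3LYP-D3(BJ)/def2-SVP in the gas phase, in electronic energy, between the separate, relaxed molecules of the two sides.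

That leaves the shifts of the barrier against the level of the geometry, in the same sequence. For the second basis set, in electronic energy in the gas phase, the change from B3LYP-D3(BJ)/def2-SVP to B3LYP-D3(BJ)/def2-TZVP//B3LYP-D3(BJ)/def2-SVP raises the barrier, counted from the separated molecules, by 3.7 kcal/mol. Turning to the second functional, in electronic energy in the gas phase, the change from B3LYP-D3(BJ)/def2-SVP to PBE0-D3(BJ)/def2-SVP//B3LYP-D3(BJ)/def2-SVP moves the barrier, counted from the separated molecules, by 0.3 kcal/mol: the two values count as about the same. With the third functional, in electronic energy in the gas phase, the change from B3LYP-D3(BJ)/def2-SVP to ωB97X-D/def2-SVP//B3LYP-D3(BJ)/def2-SVP raises the barrier, counted from the separated molecules, by 4.0 kcal/mol. Finally, in electronic energy in the gas phase, the change from B3LYP-D3(BJ)/def2-SVP to ωB97M-V/def2-TZVP//B3LYP-D3(BJ)/def2-SVP raises the barrier, counted from the separated molecules, by 5.9 kcal/mol.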